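`c1ccc(O/[CH:8]=[CH:6]/[O:9][CH2:3][C:1]#[CH:5])cc1>>c1ccc(O[C@@H:8]([CH:5]=[C:1]=[CH2:3])[CH:6]=[O:9])cc1`

`Brc1ccc(/[CH:8]=[CH:6]/[O:9][CH2:3][C:1]#[CH:5])cc1>>Brc1ccc([C@H:8]([CH:5]=[C:1]=[CH2:3])[CH:6]=[O:9])cc1`

The two reactions drawn here belong to one class: read from left to right, each is a propargyl Claisen-type [3,3]-sigmatropic rearrangement to an allene.

The single change between the two structures is the group on C8: the phenoxy member carries a phenoxy group there, joined through its oxygen, and the 4-bromophenyl member carries a 4-bromophenyl group, joined through a ring carbon. The rest of the two reactants is identical. Each is an ether in which O9 links two units. On one side stands the vinyl unit, with C6 bonded to O9 and double-bonded to C8. On the other stands the propargyl unit, in which the methylene carbon C3 is bonded to O9 and to C1, and C1 is triple-bonded to the terminal carbon C5. In both reactions C8-C5 forms and O9-C3 breaks, and the reacting atoms form a ring of six atoms at the transition state. C6-O9 rises to a double bond and C8-C6 drops to a single bond. C3-C1 rises to a double bond, while C1-C5 passes from a triple to a double bond. The varied group sits directly on C8, one end of the new bond. Each product is an allene, with C5, C1 and C3 in a row and a methylene end at C3, and also an aldehyde, with C6 double-bonded to O9; both units hang on C8, which keeps the varied group.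

No lower barrier is named where the two lie within 1.0 kcal/mol; the geometries come from B3LYP-D3(BJ)/def2-SVP for both levels; all barriers here are electronic energies in the gas phase; the two barriers have one kind of zero: the reactant at its lowest located minimum.

The barriers at B3LYP/def2-SVP are 27.2 kcal/mol for the phenoxy member and 30.1 kcal/mol for the 4-bromophenyl member; the phenoxy member's is the lower by 2.9 kcal/mol.

At B3LYP-D3(BJ)/def2-SVP the calculation gives 24.0 kcal/mol for the phenoxy member and 26.8 kcal/mol for the 4-bromophenyl member; the phenoxy member's is the lower by 2.8 kcal/mol.

The barriers move by -3.2 kcal/mol for the phenoxy member and by -3.3 kcal/mol for the 4-bromophenyl member between B3LYP/def2-SVP and B3LYP-D3(BJ)/def2-SVP; the gap between the two, counted as the 4-bromophenyl member's barrier less the phenoxy member's, changes from +2.9 kcal/mol to +2.8 kcal/mol, by 0.1 kcal/mol.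

For the 79 pairs counted in this class, which 54 reactions make up, the same change of level moves a barrier by 2.8 kcal/mol in the median and a pair's gap by 0.6 kcal/mol, sizes without sign; eight of ten gaps move by 0.9 kcal/mol or less; 65 of the pairs have a gap that is called at B3LYP/def2-SVP: at B3LYP-D3(BJ)/def2-SVP the order is kept in 59 of these, turned round in none and too close to call in 6; this pair is among those counted.

Where a further pair of the class comes in, the gap at B3LYP-D3(BJ)/def2-SVP is estimated as the gap at B3LYP/def2-SVP, plus or minus 0.9 kcal/mol in eight cases of ten; against a gap's 0.6 kcal/mol, a barrier's own median move is 2.8 kcal/mol: twice as much or more; what is counted is how the change of level carries through a pair, not the error of either level.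

Worked on this pair: a move of 0.1 kcal/mol, within the 0.9 kcal/mol that eight of ten keep; the phenoxy member has the lower barrier at B3LYP/def2-SVP and at B3LYP-D3(BJ)/def2-SVP alike: the order holds.

How often such an estimate holds was counted on some computed cases of the class; for further cases it may hold less often.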